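What changes at the atoms of this step, how high is its barrier, and what margin do I keep on a further step of the same class?

Take the groups on the reacting atoms, as drawn in `C[N+:4](=[CH2:5])[N-:2]C(=O)C(F)(F)F.CCC[CH:3]=[CH2:6]>>CCC[C@@H:3]1[CH2:5][N:4](C)[N:2](C(=O)C(F)(F)F)[CH2:6]1`. N4 carries a methyl group and a formal positive charge, and its neighbour N2 carries a formal negative charge and a trifluoroacetyl group. That group is bonded to N2 through its carbonyl carbon, and a trifluoromethyl group sits on the same carbon. C5 is a methylene end, double-bonded to N4. In the alkene, C3 carries a propyl group and one hydrogen, and C6 is a methylene end, double-bonded to C3.

As drawn, from left to right, this step is a 1,3-dipolar cycloaddition of an azomethine imine to an alkene.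

The azomethine imine `[CH2:5]=[N+:4](C)[N-:2]C(=O)C(F)(F)F` offers the three-atom chain C5, N4, N2, with C5 and N2 as its ends. The alkene `[CH2:6]=[CH:3]CCC` offers C3 and C6. Two bonds form: C5-C3 joins the methylene end of the chain to the carbon that bears the propyl group, and N2-C6 joins the negatively charged nitrogen to the methylene end of the alkene. C5-N4 drops to a single bond, and C3-C6 drops to a single bond. The product `CCC[C@@H:3]1[CH2:5][N:4](C)[N:2](C(=O)C(F)(F)F)[CH2:6]1` is a saturated ring of five atoms, and its two nitrogens carry no formal charge. C3 is a stereocentre in the product, drawn as one enantiomer.

The geometries are those optimised in the gas phase, and a solvent model enters by single-point energies on them; barriers are heights above the separated molecules; the level is B3LYP-D3(BJ)/def2-SVP throughout, and the kind of energy is electronic.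

This step has a barrier of 8.5 kcal/mol in a conductor-like polarizable continuum model of acetonitrile and one of 7.9 kcal/mol in the SMD (solvation model based on density) continuum model of acetonitrile, and the shift is -0.6 kcal/mol.

Among the steps counted for the class, 247 in all, the barrier shifts by a median of -0.7 kcal/mol, in eight of ten steps by -1.2 kcal/mol to -0.4 kcal/mol; this step belongs to those counted and lies within that span.

If a further step of this class is in question, its barrier in the conductor-like model of acetonitrile less 0.7 kcal/mol stands for the one in the SMD model of acetonitrile; the margin that goes with the estimate is 0.5 kcal/mol, the span's greatest distance from the median; what the margin covers is the shift's spread among the counted steps, not a model's error; the margin of this class is larger than half of its median shift (0.5 kcal/mol against 0.7 kcal/mol): in eight of ten counted steps the barrier shifts the same way, by -1.2 kcal/mol at one end and -0.4 kcal/mol at the other.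

With this step's own numbers the rule reads 8.5 kcal/mol less 0.7 kcal/mol, or 7.8 kcal/mol, beside 7.9 kcal/mol computed in the SMD model of acetonitrile, so that 0.1 kcal/mol lies between the two, inside the margin; with nothing taken off the gap would be 0.6 kcal/mol.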